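Both paths start from the same two molecules, `CC(C)(OC(F)(F)F)[C:3]#[CH:4]` and `C[S:1][OH:9]`. I fix the labels. In the alkyne, C3 carries the carbon with two methyl groups and the trifluoromethoxy group, and C4 carries one hydrogen. In the partner, S1 has a methyl group and O9, and O9 has H9. Both paths share a good deal. O9-H9 breaks in each. H9 goes to one alkyne carbon and S1 binds to the other. O9 stays on sulfur, and S1-O9 goes from single to double. The triple bond between the two alkyne carbons ends up double in both products. I count two new bonds and one broken bond on each side of the fork.

The fork is a matter of which alkyne carbon takes which atom. I write out the sulfur at more substituted carbon path: `CC(C)(OC(F)(F)F)[C:3]#[CH:4].C[S:1][OH:9]>>CC(C)(OC(F)(F)F)[C:3](=[CH2:4])[S@@:1](C)=[O:9]`. Here C3-S1 forms and C4-H9 forms. C4 ends as a methylene end with two hydrogens. I call this the C3 path. Now the sulfur at less substituted carbon path: `CC(C)(OC(F)(F)F)[C:3]#[CH:4].C[S:1][OH:9]>>CC(C)(OC(F)(F)F)/[CH:3]=[CH:4]/[S@:1](C)=[O:9]`. Here C4-S1 forms and C3-H9 forms. Each alkene carbon of this product has one hydrogen. I call this the C4 path.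

Three questions are open. What do the changing bonds measure at each transition state? Which path has the smaller barrier? How do the two products compare in energy?

I take the C3 path to its saddle point and read the three bonds drawn as forming or breaking. The optimised structure has 1.52 Å for C4-H9 and 2.34 Å for C3-S1 and 1.11 Å for O9-H9 at the transition state of the sulfur at more substituted carbon path. Now I do the same on the C4 path. Its saddle point has 1.54 Å for C3-H9 and 2.30 Å for C4-S1 and 1.11 Å for O9-H9 at the transition state of the sulfur at less substituted carbon path.

Those are lengths. Now I need heights. The setting, unless another is named: electronic energy, ωB97M-V/def2-TZVP//B3LYP-D3(BJ)/def2-SVP, the gas phase, with a barrier measured from the separated molecules. In the calculation, going from the sulfur at more substituted carbon path to the sulfur at less substituted carbon path raises the barrier in electronic energy above the separated molecules at ωB97M-V/def2-TZVP//B3LYP-D3(BJ)/def2-SVP in the gas phase by 2.3 kcal/mol, from 8.7 kcal/mol to 11.0 kcal/mol. That gives me the verdict on the fork: the sulfur at more substituted carbon path is favoured over the sulfur at less substituted carbon path, of the paths computed.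

Next I want to see what separates the two transition states, bond by bond. The bond orders are of Wiberg's kind, in the IAO basis, at B3LYP-D3(BJ)/def2-SVP. Which bond has come furthest on the C3 path? Of the two new bonds, at the transition state of the sulfur at more substituted carbon path, C4-H9 is less advanced than C3-S1. Now the two bonds that share H9: O9-H9 and C4-H9 are about equally far along at the transition state of the sulfur at more substituted carbon path.

I turn to the C4 path and ask the same thing. C4-S1 is further along than C3-H9 at the transition state of the sulfur at less substituted carbon path, and C4-S1 is further along than O9-H9 at the transition state of the sulfur at less substituted carbon path. For the two bonds that share H9, at the transition state of the sulfur at less substituted carbon path, O9-H9 and C3-H9 are about equally far along.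

Where do the saddle points stand along their paths? The transition state is early in both paths. And how do the two compare overall? The two paths are about the same in the O9-H9 distance, the mean share of their change in bond order that the three forming and breaking bonds have made and the synchronicity, all at the transition state.

That leaves the products, the third question. The reaction energy in electronic energy between the separate, relaxed molecules of the two sides at ωB97M-V/def2-TZVP//B3LYP-D3(BJ)/def2-SVP in the gas phase on the sulfur at less substituted carbon path, -34.1 kcal/mol, is lower than that on the sulfur at more substituted carbon path, -32.4 kcal/mol.

One more pair of barriers remains for me to set down, from the level of the geometries. The barrier in electronic energy above the separated molecules at B3LYP-D3(BJ)/def2-SVP in the gas phase on the sulfur at more substituted carbon path, 1.9 kcal/mol, is lower than that on the sulfur at less substituted carbon path, 5.4 kcal/mol.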